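At the reactant end of the path, before any bond has started to change, all the reacting atoms sit in one open-chain molecule. The whole step, with labels on those atoms, is `CO/[C:9]([CH:6]=[CH2:3])=[CH:8]\COC/[CH:7]=[CH:5]/OC>>CO[C:9]1=[CH:6][CH2:3][C@@H:5](OC)[C@@H:7]2COC[C@@H:8]12`. As drawn, from left to right, this step is an intramolecular Diels-Alder reaction.

What does the reactant hold at one end of its chain? C3 is a terminal methylene carbon, double-bonded to C6. C6 is singly bonded to C9, and C9 is double-bonded to C8. These four carbons make up a conjugated run of two double bonds.

Where is the partner of that run? It stands in the same molecule. A linker of three atoms, a methylene group, an ether oxygen and another methylene group, leads from C8 to C7, and C7 is double-bonded to C5.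

Which groups sit on the reacting atoms? C9 carries a methoxy group, and C5 carries another. C3 bears two hydrogens and no other group, and C6 bears one hydrogen. C8 and C7 each bear one hydrogen and one end of the linker.

Which bonds are new? Two bonds form. C3-C5 joins the methylene end of the conjugated run to the methoxy-bearing carbon of the partner double bond. C8-C7 joins the two carbons that hold the linker.

What happens to the double bonds of the reactant? C3-C6 drops to a single bond, C9-C8 drops to a single bond, and C5-C7 drops to a single bond. C6-C9 rises to a double bond. Every pair of atoms bonded in the reactant stays bonded in the product.

What stands at the product end? The open chain has become a fused bicycle. A six-membered ring of carbons runs through C3, C5, C7, C8, C9 and C6. A five-membered ring holds C7, C8, the two methylene groups and the ether oxygen, and the two rings share the new bond C8-C7. The methoxy group on C9 now stands on the ring double bond to C6, and the methoxy group on C5 stands on a saturated ring carbon, next to the methylene carbon C3. C5, C7 and C8 are drawn as stereocentres.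

A bond's progress is the share made of its change in Wiberg bond order from end to end of the path; the energies, electronic, in the gas phase, at B3LYP-D3(BJ)/def2-SVP, count from the minimum at the reactant end of the path. 27.7 kcal/mol up to the saddle point, -32.0 kcal/mol from end to end of the path. The saddle point in numbers: C3-C5 2.32 Å (bond order 0.33) and C8-C7 2.16 Å (bond order 0.37).

36%: so far, on the mean, the two forming bonds have come at the saddle point; over 166 steps of the class, computed alike, the median is 35%, and the middle eight tenths run from 33% to 38%: this step lies inside that span. Of these steps the half with a reaction energy of -36.3 kcal/mol or under has its saddle points at a median of 34%, the other half at 37%: in this class the bonds have come less far at the saddle points of the more downhill steps; this step is of the less downhill half. Three classes, computed alike and ordered by their median reaction energies, each with that median and, behind it, the median of how far the bonds have come at its saddle points: this step's class, 166 steps: -36.3 kcal/mol, 35%; a Claisen-type [3,3]-sigmatropic rearrangement of an allyl vinyl or allyl aryl ether, sulfide or amine, 2,117 steps: -16.3 kcal/mol, 44%; a 1,3-dipolar cycloaddition of nitrous oxide to an alkene, 71 steps: +0.9 kcal/mol, 42%. On a next step of this step's class allow for 3 points to either side of the class's median: eight of ten or more of its steps lie within that; less far the more downhill that next step is. At the more reliable ωB97M-V/def2-TZVP the median reaction energy for the 1,3-dipolar cycloaddition of nitrous oxide to an alkene would be about -5 kcal/mol in place of +0.9 kcal/mol, so over half of the steps counted for it are downhill, not uphill.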